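In the reactant `CC(C)(C)[C:6]([S:9][CH2:5][CH:2]=[CH2:4])=[CH2:7]` the sulfur atom S9 joins two unsaturated units. One is the allyl group, with the methylene C5 on sulfur and the double bond C2-C4 at its outer end. The other is a vinyl unit whose inner carbon C6 bears both S9 and a tert-butyl group, while C7 is an unsubstituted methylene end. The product `CC(C)(C)[C:6](=[S:9])[CH2:7][CH2:4][CH:2]=[CH2:5]` shows what has to happen. C7-C4 forms and S9-C5 breaks. C6-S9 rises to a double bond and C7-C6 drops to a single bond. C5-C2 rises to a double bond and C2-C4 drops to a single bond. The reacting atoms make up a ring of six at the transition state, in a chair shape. The tert-butyl group stands on C6, an atom that lies on neither the new bond nor the lost one.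

The forecaster reasoned that this group would carry about the same load on both sides and should leave the barrier largely alone. It reasoned that the long, weak bond from sulfur to the allyl carbon should be easy to stretch, so the climb was expected to stay below that of the oxygen analogue. The forecaster thought that the driving force should be weaker than with oxygen, since the new thiocarbonyl pi bond was expected to be a poor one. The new carbon-carbon single bond should, in the forecaster's view, still leave the product below the reactant.

A convention comes before any energy: unless something else is named, an energy here is an electronic energy at ωB97M-V/def2-TZVP on geometries from B3LYP-D3(BJ)/def2-SVP in the gas phase, and a barrier is counted from the reactant at its lowest located minimum. For this saddle point the calculation gives a 25.9 kcal/mol barrier in electronic energy above the reactant at its lowest located minimum at ωB97M-V/def2-TZVP//B3LYP-D3(BJ)/def2-SVP in the gas phase. The blind forecast of 26.0 kcal/mol for the barrier in electronic energy above the reactant at its lowest located minimum at ωB97M-V/def2-TZVP//B3LYP-D3(BJ)/def2-SVP in the gas phase came out 0.1 kcal/mol too high, which counts as a hit. The same saddle point can also be referred to another starting point, which yields a 25.4 kcal/mol barrier in electronic energy above the minimum at the reactant end of the path at ωB97M-V/def2-TZVP//B3LYP-D3(BJ)/def2-SVP in the gas phase. The method is the next thing to vary: with the saddle point and the minima on both sides kept as optimised at B3LYP-D3(BJ)/def2-SVP, the barrier in electronic energy above the reactant at its lowest located minimum in the gas phase comes to 18.9 kcal/mol at B3LYP-D3(BJ)/def2-SVP, 22.7 kcal/mol at M06-2X/6-311+G(d,p), 25.8 kcal/mol at ωB97X-D/def2-TZVP and 25.9 kcal/mol at ωB97M-V/def2-TZVP. Against the geometry's own method, in electronic energy in the gas phase, the change from B3LYP-D3(BJ)/def2-SVP to M06-2X/6-311+G(d,p)//B3LYP-D3(BJ)/def2-SVP raises the barrier, counted from the reactant at its lowest located minimum, by 3.9 kcal/mol. Likewise, in electronic energy in the gas phase, the change from B3LYP-D3(BJ)/def2-SVP to ωB97X-D/def2-TZVP//B3LYP-D3(BJ)/def2-SVP raises the barrier, counted from the reactant at its lowest located minimum, by 6.9 kcal/mol. Across the whole step the computed balance is a -4.3 kcal/mol reaction energy in electronic energy between the separate, relaxed molecules of the two sides at ωB97M-V/def2-TZVP//B3LYP-D3(BJ)/def2-SVP in the gas phase. On that balance, the blind forecast of -9.0 kcal/mol for the reaction energy in electronic energy between the separate, relaxed molecules of the two sides at ωB97M-V/def2-TZVP//B3LYP-D3(BJ)/def2-SVP in the gas phase came out 4.7 kcal/mol too low.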